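In the bromo reactant `Br[C:7](=[CH2:5])[N-:8][N+:2]#[C:6]c1ccccc1` a phenyl group sits on C6, and C6 is triply bonded to N2, which carries the formal positive charge. N2 is joined to N8, which carries the formal negative charge, and N8 is joined to C7. C7 is doubly bonded to the methylene end C5 and bears a bromine atom. The difluoromethyl reactant `FC(F)[C:7](=[CH2:5])[N-:8][N+:2]#[C:6]c1ccccc1` has the same chain and the same phenyl group, and one thing differs: on C7 the bromine atom is replaced by a difluoromethyl group, attached through a carbon that carries two fluorine atoms and a hydrogen. The chain closes on itself to `Br[C:7]1=[N:8][N:2]=[C:6](c2ccccc2)[CH2:5]1` in the bromo member and to `FC(F)[C:7]1=[N:8][N:2]=[C:6](c2ccccc2)[CH2:5]1` in the difluoromethyl member. Each product holds a five-membered ring with two adjacent nitrogen atoms.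

Comparing the two sides as drawn, C6-C5 forms, N8-C7 rises to a double bond, C7-C5 drops to a single bond, and C6-N2 goes from triple to double. The varied group stands on C7, an atom shared by N8-C7 and C7-C5, and next to C5, one end of the new bond C6-C5. What does the exchange of this one group do to the barrier, and where does each step end?

Energies come in at this point: what follows is electronic energy at ωB97M-V/def2-TZVP on geometries from B3LYP-D3(BJ)/def2-SVP in the gas phase wherever nothing else is named, with each barrier counted from the reactant at its lowest located minimum. For the barrier itself, from the difluoromethyl member to the bromo member the barrier in electronic energy above the reactant at its lowest located minimum at ωB97M-V/def2-TZVP//B3LYP-D3(BJ)/def2-SVP in the gas phase goes up by 1.5 kcal/mol, from 13.9 kcal/mol to 15.4 kcal/mol.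

The transition states of the two members can now be set side by side, with one convention for the atoms: charges are IAO charges and bond orders are Wiberg bond orders in the IAO basis, at B3LYP-D3(BJ)/def2-SVP. The new bond C6-C5 has C5 at one end, right beside the varied group, and C6 at the other. How long is this bond in each member, and what charge does each of its ends carry? The two members are about the same in the C6-C5 distance and the charge on C6, all at the transition state. As for the position along the path, the transition state is early in both members. C5 carries the two methylene hydrogens and is the atom to look at next. The charge on C5 at the transition state of the difluoromethyl member, -0.36 e, is more positive than that at the transition state of the bromo member, -0.39 e.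

Each step ends at the closed ring. With the ring formed, the reaction energy in electronic energy between the separate, relaxed molecules of the two sides at ωB97M-V/def2-TZVP//B3LYP-D3(BJ)/def2-SVP in the gas phase for the bromo member, -48.9 kcal/mol, is higher than that for the difluoromethyl member, -50.5 kcal/mol.

Barriers also come from the method behind the geometries, and the barrier in electronic energy above the reactant at its lowest located minimum at B3LYP-D3(BJ)/def2-SVP in the gas phase for the bromo member, 20.5 kcal/mol, is higher than that for the difluoromethyl member, 18.2 kcal/mol.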